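The reactant `O=CCCO` is a chain with an aldehyde group at one end and a hydroxyl group at the other, and the reaction as drawn is `O=[CH:8][CH2:6][CH2:9][OH:7]>>O=[C:8]=[CH2:6].[H][H].[O:7]=[CH2:9]`. What changes in this step is this: a hydrogen-hydrogen bond forms, a carbon-carbon bond breaks, a carbon-hydrogen bond breaks, a hydrogen-oxygen bond breaks, a carbon-carbon single bond becomes a double bond and a carbon-oxygen single bond becomes a double bond; the class of this step holds steps that start from one molecule, taken from two public data sets and computed anew, that share one pattern of such changes with it. The sorting looks at the changing bonds and at which of them share an atom, at nothing beyond in the molecule; the members hold up to 8 non-hydrogen atoms.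

Which atoms carry these groups? C8 is the aldehyde carbon: it bears the carbonyl oxygen and the hydrogen H8, and it is joined to the methylene carbon C6. C6 is joined on its other side to a second methylene carbon, C9. C9 bears the hydroxyl oxygen O7, and O7 bears the hydrogen H7.

Which bonds are lost? The C8-H8 bond breaks at the aldehyde end and the O7-H7 bond breaks at the hydroxyl end. The C9-C6 bond breaks as well, and this cuts the chain between the two methylene carbons. At the saddle point the reacting atoms H8, C8, C6, C9, O7 and H7 form a ring of six atoms.

What is new in the three products? The H7-H8 bond forms and makes up `[H][H]`. C6-C8 rises to a double bond in the ketene `[CH2:6]=[C:8]=O`, where C8 now bears two double bonds. O7-C9 rises to a double bond in the formaldehyde `C=O`.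

Counted from the minimum at the reactant end of the path: electronic energies, gas phase, geometries from B3LYP-D3(BJ)/def2-SVP throughout. From M06-2X/def2-TZVP to ωB97M-V/def2-TZVP this step's barrier goes from 85.5 kcal/mol to 85.2 kcal/mol: by -0.3 kcal/mol. The 42 steps of its class computed alike show +0.2 kcal/mol in the median for that change, eight of ten between -1.0 kcal/mol and +0.6 kcal/mol: this step lies inside that span. A small median move, +0.2 kcal/mol: the allowance is what to mind; for a next step of this class computed alike, add the class's median to its barrier at M06-2X/def2-TZVP and allow 1.2 kcal/mol either way for the barrier at ωB97M-V/def2-TZVP: it held in eight of ten or more of these steps. For this step the sum of 85.5 kcal/mol and the median is 85.7 kcal/mol; the barrier at ωB97M-V/def2-TZVP is 85.2 kcal/mol, 0.5 kcal/mol away, within the allowance; without the median the distance is 0.3 kcal/mol; here the barrier at M06-2X/def2-TZVP taken as it is lies nearer than the sum. The 42 steps counted include this step.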